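`C[SiH:6](C)[CH2:1][C:3](c1cccc(C=O)c1)=[O:5]`

Let's start with what sits where. Silicon Si6 carries two methyl groups and one hydrogen, and its fourth bond goes to the methylene carbon C1. C1 is joined to C3, the ketone carbon, which holds O5. C3 also bears a benzene ring, and that ring has a formyl group meta to the ketone. Here is the step on the board: `C[SiH:6](C)[CH2:1][C:3](c1cccc(C=O)c1)=[O:5]>>C[SiH:6](C)[O:5][C:3](c1cccc(C=O)c1)=[CH2:1]`.

As drawn, from left to right, this step is a 1,3-shift of a silyl group from carbon to oxygen.

Reading the two sides, we see that Si6-O5 is the new bond and Si6-C1 breaks. C1-C3 rises to a double bond, and C3-O5 drops to a single bond.

The forecaster reasoned that a silicon-oxygen bond was much stronger than a silicon-carbon bond. It reasoned that trading the carbonyl pi bond for a carbon-carbon pi bond would cost less than that gain. The forecaster expected further stabilisation from conjugation of the new vinyl group with the benzene ring. The forecaster judged the effect of the meta formyl group to be small. The forecaster concluded that the step would run downhill.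

For the barrier, the forecaster argued that the height would come from a tight cyclic geometry and from hypervalent silicon. It expected the silicon-carbon bond to be partly broken before the silicon-oxygen bond was fully made. It expected the aryl group to help a little by stabilising carbanion character at C1.

Before any energy goes on the board, unless something else is named, an energy here is an electronic energy at ωB97M-V/def2-TZVP on geometries from B3LYP-D3(BJ)/def2-SVP in the gas phase, and a barrier is counted from the reactant at its lowest located minimum.

The saddle point stands at a barrier in electronic energy above the reactant at its lowest located minimum at ωB97M-V/def2-TZVP//B3LYP-D3(BJ)/def2-SVP in the gas phase that comes to 29.7 kcal/mol. On the height of that climb, the blind forecast of 30.0 kcal/mol for the barrier in electronic energy above the reactant at its lowest located minimum at ωB97M-V/def2-TZVP//B3LYP-D3(BJ)/def2-SVP in the gas phase lies 0.3 kcal/mol over the calculated value and counts as a hit.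

Now we walk through the kinds of energy. With zero-point energy included, we have a barrier in electronic energy with zero-point energy above the reactant at its lowest located minimum at ωB97M-V/def2-TZVP//B3LYP-D3(BJ)/def2-SVP in the gas phase that comes to 28.7 kcal/mol.

The enthalpy of activation is the enthalpy of the saddle point minus the enthalpy of the reactant, each built from the electronic energy with its zero-point and thermal terms.

For the enthalpy we write a barrier in enthalpy above the reactant at its lowest located minimum at ωB97M-V/def2-TZVP//B3LYP-D3(BJ)/def2-SVP in the gas phase that comes to 28.3 kcal/mol. Going from electronic energy to enthalpy at B3LYP-D3(BJ)/def2-SVP in the gas phase lowers the barrier, counted from the reactant at its lowest located minimum, by 1.4 kcal/mol.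

Free energy comes next, and with harmonic modes we have a barrier in free energy (harmonic, 1 atm) above the reactant at its lowest located minimum at ωB97M-V/def2-TZVP//B3LYP-D3(BJ)/def2-SVP in the gas phase that comes to 30.0 kcal/mol. Going from electronic energy to free energy (harmonic, 1 atm) at B3LYP-D3(BJ)/def2-SVP in the gas phase moves the barrier, counted from the reactant at its lowest located minimum, by 0.3 kcal/mol, which counts as about the same.

Low modes after Grimme give us a barrier in free energy (low modes after Grimme, 1 atm) above the reactant at its lowest located minimum at ωB97M-V/def2-TZVP//B3LYP-D3(BJ)/def2-SVP in the gas phase that comes to 29.5 kcal/mol. For the standard state, the harmonic treatment gives a barrier in free energy (harmonic, 1 M) above the reactant at its lowest located minimum at ωB97M-V/def2-TZVP//B3LYP-D3(BJ)/def2-SVP in the gas phase that comes to 30.0 kcal/mol, and the treatment after Grimme gives a barrier in free energy (low modes after Grimme, 1 M) above the reactant at its lowest located minimum at ωB97M-V/def2-TZVP//B3LYP-D3(BJ)/def2-SVP in the gas phase that comes to 29.5 kcal/mol.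

Where does the count start? So far every barrier has stood on the reactant at its lowest located minimum. The path has its own starting minimum, which gives a barrier in electronic energy above the minimum at the reactant end of the path at ωB97M-V/def2-TZVP//B3LYP-D3(BJ)/def2-SVP in the gas phase that comes to 27.9 kcal/mol.

Now to where the step leads. We write down a -8.6 kcal/mol reaction energy in electronic energy between the separate, relaxed molecules of the two sides at ωB97M-V/def2-TZVP//B3LYP-D3(BJ)/def2-SVP in the gas phase.

The blind forecast of -18.0 kcal/mol for the reaction energy in electronic energy between the separate, relaxed molecules of the two sides at ωB97M-V/def2-TZVP//B3LYP-D3(BJ)/def2-SVP in the gas phase lies 9.4 kcal/mol under the calculated value.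

We note a -9.9 kcal/mol reaction energy in electronic energy between the minima at the two ends of the path at ωB97M-V/def2-TZVP//B3LYP-D3(BJ)/def2-SVP in the gas phase.

We add a -7.4 kcal/mol reaction energy in electronic energy between the minima at the two ends of the path at B3LYP-D3(BJ)/def2-SVP in the gas phase.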